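What stands on the reacting atoms of `N#CC[C:4]1=[CH:7][CH2:8][O:9][S@:5](=O)[CH2:3]1`? The ring has six members: C3, C4, C7, C8, O9 and S5. C3 and C8 are methylene ends, C3 bound to S5 and C8 bound to O9. The cyanomethyl group sits on C4, one carbon of the ring double bond, and C7, the other, carries only hydrogen. S5 bears a further oxygen outside the ring. Which bonds must change can be read from the drawn step, `N#CC[C:4]1=[CH:7][CH2:8][O:9][S@:5](=O)[CH2:3]1>>N#CC[C:4]([CH:7]=[CH2:8])=[CH2:3].O=[S:5]=[O:9]`.

As drawn, from left to right, this step is a retro-hetero-Diels-Alder loss of sulfur dioxide from a sultine to a diene.

Two bonds have to break, C3-S5 and C8-O9. C3-C4 rises to a double bond, C7-C8 rises to a double bond, C4-C7 drops to a single bond, and O9-S5 rises to a double bond. The cyanomethyl group stays on C4, the inner carbon of the diene.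

Any talk of how far a bond has come needs a scale: bond orders are Wiberg bond orders in the IAO basis and charges are IAO charges, at B3LYP-D3(BJ)/def2-SVP.

The forecaster reasoned that the release of a very stable small molecule and the conjugation gained in the diene would drive the step, and it expected a barrier in keeping with that. The forecaster reasoned that the carbon-sulfur bond was long and weak and would give way easily to a sulfur building its second double bond to oxygen. It thought the shorter and stiffer carbon-oxygen bond would trail, so that C3-S5 should be further along at the transition state. The forecaster expected a larger stretch in C3-S5 than in C8-O9 at the transition state.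

Two questions stand open: what does the saddle point look like, and how high is it? The reacting atoms form a ring of six atoms there, and the shape is endo. Is this structure a true saddle point? It has a single imaginary frequency of 369i cm-1. The optimised geometry has 2.23 Å for C3-S5 and 1.98 Å for C8-O9 at the transition state. The path starts from C3-S5 at 1.85 Å at the reactant end of the path and C8-O9 at 1.43 Å. C8-O9 has thus stretched more at the transition state, so the forecast of a larger stretch in C3-S5 did not hold. For the carbon-sulfur distance, the blind forecast of 2.55 Å for C3-S5 at the transition state was 0.32 Å too long. The forecast of 2.05 Å for C8-O9 was 0.07 Å too long, which counts as a hit.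

How much of each breaking bond remains there? The bond order of C3-S5 at the transition state, 0.44, and that of C8-O9, 0.39, are about the same. How much of the whole change is that? C3-S5 stands at 51% of its change in bond order at the transition state, and C8-O9 stands at 60% of its change in bond order. The blind forecast that C3-S5 would be further along than C8-O9 at the transition state has the numbers leaning against it: they put C8-O9 ahead, though not by enough on every measure for a firm call.

Does the path pause anywhere, and where does this point lie? Along the path the bonds change in one stage, and the transition state is central.

Only now comes the height. The level is ωB97M-V/def2-TZVP//B3LYP-D3(BJ)/def2-SVP in the gas phase and the energies are given in free energy (harmonic, 1 M), unless something else is named; a barrier is counted from the reactant at its lowest located minimum. How much does the number depend on the method? With the saddle point and the minima on both sides kept as optimised at B3LYP-D3(BJ)/def2-SVP, the barrier in free energy (harmonic, 1 M) above the reactant at its lowest located minimum in the gas phase comes to 17.7 kcal/mol at B3LYP-D3(BJ)/def2-SVP, 16.8 kcal/mol at B3LYP-D3(BJ)/6-31G(d), 22.7 kcal/mol at M06-2X/def2-TZVP, 19.2 kcal/mol at PBE0-D3(BJ)/def2-TZVP and 22.0 kcal/mol at ωB97M-V/def2-TZVP. The blind forecast of 27.0 kcal/mol for the barrier in free energy (harmonic, 1 M) above the reactant at its lowest located minimum at ωB97M-V/def2-TZVP//B3LYP-D3(BJ)/def2-SVP in the gas phase was 5.0 kcal/mol too high.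

And with a continuum around the molecule? Going from the gas phase to the SMD (solvation model based on density) continuum model of acetonitrile at B3LYP-D3(BJ)/def2-SVP, in electronic energy, moves the barrier, counted from the reactant at its lowest located minimum, by 0.9 kcal/mol, which counts as about the same.

Where does the step end? The two products stand at a -5.2 kcal/mol reaction energy in free energy (harmonic, 1 M) between the separate, relaxed molecules of the two sides at ωB97M-V/def2-TZVP//B3LYP-D3(BJ)/def2-SVP in the gas phase.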